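`COC(=O)[N-:9]/[N+:3](C)=[N:1]/C.C[Se][CH:6]=[CH2:8]>>COC(=O)[N:9]1[N:3](C)[N:1](C)[C@@H:6]([Se]C)[CH2:8]1`

`COC(=O)[N-:9]/[N+:3](C)=[N:1]/C.COC(=O)[CH:6]=[CH2:8]>>COC(=O)[N:9]1[N:3](C)[N:1](C)[C@H:6](C(=O)OC)[CH2:8]1`

The two reactions shown share their class: either one, taken from left to right as drawn, is a 1,3-dipolar cycloaddition of an azimine to an alkene.

The two drawings differ at one place: C6 carries a methylseleno group in the methylseleno member and a methoxycarbonyl group in the methoxycarbonyl member. The methoxycarbonyl group on N9 belongs to the azimine in both members; the group that changes is the one on C6. On the left-hand side of each reaction stand two separate molecules. One is the azimine, a chain of three nitrogens, N9, N3 and N1, with a positive charge drawn on N3 and a negative charge on N9. The other is an alkene with its double bond between C6 and C8, and C8 is the bare methylene end. On the right-hand side stands one neutral molecule with a ring of five atoms, three nitrogens and two carbons. Two new bonds close that ring: N1-C6 forms, and N9-C8 forms. N1-N3 drops to a single bond, C6-C8 drops to a single bond, and the drawn charges on N3 and N9 are gone. The changed group stands directly on C6 on both sides, an atom whose bonds change. On the left-hand side C6 is one end of the alkene double bond; on the right-hand side it is a ring carbon bonded to N1 and C8. The rest of the group lies further off.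

A difference of 1.0 kcal/mol or less is too close to call; above that, the lower reaction energy is the more negative or less positive one; right-hand side less left-hand side, taken between the separate, relaxed molecules of the two sides: that is either member's reaction energy; the structures of reactants and products were optimised once, at B3LYP-D3(BJ)/def2-SVP, and both levels use them; the reaction energies compared are electronic ones, for the gas phase.

At B3LYP-D3(BJ)/def2-SVP the methylseleno member shows a reaction energy of -46.5 kcal/mol, the methoxycarbonyl member one of -41.9 kcal/mol; the two differ by 4.6 kcal/mol, with the methylseleno member the lower.

At B3LYP-D3(BJ)/def2-TZVP the reaction energy of the methylseleno member is -37.2 kcal/mol and that of the methoxycarbonyl member -31.9 kcal/mol: the methylseleno member is lower in reaction energy by 5.3 kcal/mol.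

The difference, the methoxycarbonyl member's reaction energy less the methylseleno member's, is what a formal exchange would cost or give: the methoxycarbonyl member's reaction forwards together with the methylseleno member's backwards.

Putting B3LYP-D3(BJ)/def2-TZVP in place of B3LYP-D3(BJ)/def2-SVP shifts the methylseleno member's reaction energy by +9.3 kcal/mol and the methoxycarbonyl member's by +10.0 kcal/mol; the difference reads +4.6 kcal/mol at B3LYP-D3(BJ)/def2-SVP and +5.3 kcal/mol at B3LYP-D3(BJ)/def2-TZVP and so changes by 0.7 kcal/mol.

Within the class (300 counted pairs from 222 reactions), a pair's difference changes by a median of 0.6 kcal/mol, against 10.1 kcal/mol for a reaction energy alone, both as sizes; in eight pairs out of ten the change is 1.4 kcal/mol or less; of 235 pairs with a lower member at B3LYP-D3(BJ)/def2-SVP, that member is still the lower at B3LYP-D3(BJ)/def2-TZVP in 212, the other one in 1, and the call is too close in 22; this pair was itself counted for the class.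

If a pair is a new one of this class, the difference at B3LYP-D3(BJ)/def2-TZVP can be put equal to the one at B3LYP-D3(BJ)/def2-SVP, a rule that is off by 1.4 kcal/mol or less eight times out of ten; the ranking is kept in 212 of 235 ranked pairs; a difference changes by 0.6 kcal/mol in the median, a reaction energy on its own shifts by 10.1 kcal/mol: at least twice as much; whether either level is right in itself, these counts do not say.

For this pair the rule is off by 0.7 kcal/mol, a miss within the 1.4 kcal/mol that covers eight pairs in ten; the ranking is the same both times: the methylseleno member lies lower at B3LYP-D3(BJ)/def2-SVP and at B3LYP-D3(BJ)/def2-TZVP.

How often such an estimate holds was counted on some computed cases of the class; for further cases it may hold less often.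

The reaction energies are better taken from ωB97M-V/def2-TZVP, which on the same geometries gives -48.2 kcal/mol for the methylseleno member and -43.7 kcal/mol for the methoxycarbonyl member.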